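For the step `CC(C)(Br)[CH:7]=[O+:9][BH3-:6]>>CC(C)(Br)[CH2:7][O:9][BH2:6]`, how high is the barrier, what lengths do the two bonds at H6 have at the transition state, and where on the path does that transition state stand?

The forecaster reasoned that a boron already bound to the carbonyl oxygen O9 would leave C7 strongly polarized and ready to accept a hydride. It thought that the neighbouring carbon with its bromine should make C7 still more electrophilic. The forecaster judged the complex to be preorganized and the hydride acceptor to be already activated; it inferred its estimate of the barrier from these two points. The forecaster argued that a weak boron-hydrogen bond and a carbonyl pi bond would be exchanged for a strong carbon-hydrogen bond and a strong boron-oxygen bond. This exchange should make the step strongly favourable, and it should place the transition state early. At that point B6-H6 should be moderately stretched, while H6-C7 should still be long.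

As drawn, from left to right, this step is a hydride shift from boron to carbon in the Lewis adduct of a borane and a carbonyl compound.

In the drawn reactant, O9 carries a formal positive charge and is bonded to C7 by a double bond and to B6 by a single bond. B6 carries a formal negative charge and three hydrogens, H6 among them. C7 bears one further hydrogen and a carbon that holds the bromine and two methyl groups. The drawing asks for one new bond and one lost bond: H6-C7 forms and B6-H6 breaks. C7-O9 drops to a single bond in the product, where neither O9 nor boron has a formal charge and boron keeps two hydrogens.

The answer begins with the energy. Barriers are counted from the reactant at its lowest located minimum; unless something else is named they are given in electronic energy, in the gas phase, at M06-2X/def2-TZVP//B3LYP-D3(BJ)/def2-SVP. For the whole step the calculation gives a reaction energy in electronic energy between the separate, relaxed molecules of the two sides at M06-2X/def2-TZVP//B3LYP-D3(BJ)/def2-SVP in the gas phase that comes to -43.9 kcal/mol. Turning to the barrier, on the geometries optimised at B3LYP-D3(BJ)/def2-SVP, the saddle point's and those of the minima on both sides, the barrier in electronic energy above the reactant at its lowest located minimum in the gas phase comes to 14.3 kcal/mol at B3LYP-D3(BJ)/def2-SVP, 14.3 kcal/mol at B3LYP/6-31G(d), 13.4 kcal/mol at B3LYP-D3(BJ)/6-31G(d), 12.9 kcal/mol at M06-2X/6-31G(d) and 12.4 kcal/mol at M06-2X/def2-TZVP. The blind forecast of 8.0 kcal/mol for the barrier in electronic energy above the reactant at its lowest located minimum at M06-2X/def2-TZVP//B3LYP-D3(BJ)/def2-SVP in the gas phase came out 4.4 kcal/mol too low.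

The geometry comes next, starting at the bond that breaks. The computed path has B6-H6 at 1.22 Å at the reactant end of the path and then B6-H6 at 1.24 Å at the transition state. The forecast of 1.32 Å for B6-H6 came out 0.08 Å too long, which counts as a hit. The bond that forms is the next length to ask about. The optimised saddle point has H6-C7 at 2.11 Å. The forecast of 1.50 Å for H6-C7 came out 0.61 Å too short. The path ends with H6-C7 at 1.11 Å at the product end of the path.

What do the charges and bond orders add? The charges are IAO charges and the bond orders are of Wiberg's kind, in the IAO basis, at B3LYP-D3(BJ)/def2-SVP. At boron the path shows B6 with a charge of -0.25 e at the reactant end of the path and then B6 with a charge of -0.19 e at the transition state. The migrating hydrogen appears as H6 with a charge of -0.02 e at the reactant end of the path and then as H6 with a charge of -0.03 e at the transition state. The two bonds at the migrating hydrogen come with a bond order of 0.05 for H6-C7 and a bond order of 0.89 for B6-H6. The two bonds at O9 stand with a bond order of 1.53 for C7-O9 and a bond order of 0.52 for B6-O9.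

How far have the bonds come at that point? H6-C7 stands at 3% of its change in bond order, and B6-H6 stands at 8% of its change in bond order. B6-H6 and H6-C7 are about equally far along at the transition state. The two forming and breaking bonds have made 5% of their change in bond order on average at the transition state. Along the path the bonds change in one stage. The blind forecast that the transition state would be early holds: the saddle point is early.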